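For the step `C=CC[C@H]1C[C@H:7]2[N:5]=[N:3][C@:8]1(C)[N:2]=[N:4]2>>C=CC[C@H]1C[CH:7]=[N:5][N:3]=[C:8]1C.[N:4]#[N:2]`, how high is the barrier at each level of theory, and how far does the number differ from level to level?

C8 bears a methyl group and is bonded to the ring carbon that carries the allyl group. C7 bears a hydrogen and is bonded to a ring methylene. Each of these two carbons also holds two nitrogens: C8 holds N2 and N3, and C7 holds N4 and N5. Comparing the two sides of the reaction, C8-N2 and N4-C7 break. C8-N3 and C7-N5 each rise to a double bond, and N5-N3 drops to a single bond. N2 and N4 leave as `N#N`, and the six-membered ring of `C=CC[C@H]1CC=NN=C1C` stays behind. As drawn, from left to right, this step is a retro-Diels-Alder loss of dinitrogen from the bicyclic adduct of an azine and an alkene.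

The saddle point and the minima on both sides were optimised at B3LYP-D3(BJ)/def2-SVP, and every other level is a single point on those geometries. How high is the barrier at the level of the optimisation? What do the single points give? What part does the dispersion term play?

In what comes next, energies are given in electronic energy at B3LYP-D3(BJ)/def2-SVP in the gas phase, unless something else is named, and a barrier is counted from the reactant at its lowest located minimum. The calculation gives a barrier in electronic energy above the reactant at its lowest located minimum at B3LYP-D3(BJ)/def2-SVP in the gas phase that comes to 9.3 kcal/mol. The first single point yields a barrier in electronic energy above the reactant at its lowest located minimum at B3LYP/def2-SVP//B3LYP-D3(BJ)/def2-SVP in the gas phase that comes to 9.0 kcal/mol. The second single point yields a barrier in electronic energy above the reactant at its lowest located minimum at PBE0-D3(BJ)/def2-SVP//B3LYP-D3(BJ)/def2-SVP in the gas phase that comes to 12.8 kcal/mol.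

Now the whole step, from the bicyclic reactant to its two products. The optimisation level has a reaction energy of -32.3 kcal/mol in electronic energy between the separate, relaxed molecules of the two sides at B3LYP-D3(BJ)/def2-SVP in the gas phase. The first single point has a reaction energy of -38.1 kcal/mol in electronic energy between the separate, relaxed molecules of the two sides at B3LYP/def2-SVP//B3LYP-D3(BJ)/def2-SVP in the gas phase. The second single point has a reaction energy of -24.4 kcal/mol in electronic energy between the separate, relaxed molecules of the two sides at PBE0-D3(BJ)/def2-SVP//B3LYP-D3(BJ)/def2-SVP in the gas phase.

Back at the saddle point, the dispersion term comes up for the first single point: at B3LYP-D3(BJ)/def2-SVP, in electronic energy, the D3(BJ) dispersion term moves the barrier, counted from the reactant at its lowest located minimum, by 0.3 kcal/mol, which counts as about the same. For the second single point, in electronic energy in the gas phase, the change from B3LYP-D3(BJ)/def2-SVP to PBE0-D3(BJ)/def2-SVP//B3LYP-D3(BJ)/def2-SVP raises the barrier, counted from the reactant at its lowest located minimum, by 3.5 kcal/mol.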